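Study note, the step as drawn: `FC(F)(F)c1ccc(-c2cc[n:2][c:3]([N:4]=[N+:6]=[N-:1])c2)cc1>>FC(F)(F)c1ccc(-c2cc[n:2]3[n:1][n:6][n:4][c:3]3c2)cc1`. Seeing just these structures, the forecaster pictured the lone pair of the ring nitrogen N2 adding to N1, the end nitrogen of the azide chain. The step drawn here, read from left to right, is an azide-tetrazole ring closure.

Reading the drawing slowly: the pyridine ring has N2 as its nitrogen, and C3 is the ring carbon bonded to it. C3 carries the azide chain, running N4, N6, N1. The ring carbon across from N2 bears a phenyl ring with a trifluoromethyl group on it. N2-N1 forms, so a five-membered ring of N2, N1, N6, N4 and C3 closes onto the pyridine. Nothing is drawn as breaking.

Now the reasoning from the structures alone. The forecaster reasoned that the azide would have to bend at N6 and swing in toward the ring nitrogen. The forecaster judged that bending a linear azide would be the main cost in the barrier. Part of the barrier should also come from the pyridine ring giving up some of its delocalization as N2 committed its lone pair. The trifluoromethylphenyl group was expected to pull electron density out of the pyridine and to weaken N2 as a donor, and that should make the closure somewhat harder. The forecaster assumed that the forming and breaking partners were balanced, so the transition state should sit midway along the path. The new N2-N1 contact would then still be well short of its final length, with the azide already substantially bent. The forecaster concluded with one figure for the barrier and one for the N2-N1 separation at the transition state.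

Now the calculation. The path has a single stage, and the transition state has a single imaginary frequency of 277i cm-1.

Next, the height of the climb. Unless something else is named, an energy here is an electronic energy at M06-2X/def2-TZVP on geometries from B3LYP-D3(BJ)/def2-SVP in the gas phase, and a barrier is counted from the minimum at the reactant end of the path. The calculation gives a barrier of 23.8 kcal/mol in electronic energy above the minimum at the reactant end of the path at M06-2X/def2-TZVP//B3LYP-D3(BJ)/def2-SVP in the gas phase. The blind forecast of 24.0 kcal/mol for the barrier in electronic energy above the minimum at the reactant end of the path at M06-2X/def2-TZVP//B3LYP-D3(BJ)/def2-SVP in the gas phase lies 0.2 kcal/mol over the calculated value and counts as a hit. Across the whole step there is a -1.6 kcal/mol reaction energy in electronic energy between the minima at the two ends of the path at M06-2X/def2-TZVP//B3LYP-D3(BJ)/def2-SVP in the gas phase.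

On to the new bond. The optimised saddle point has N2-N1 measuring 1.97 Å at the transition state. The forecast of 1.95 Å for N2-N1 is 0.02 Å shorter than the calculated value and counts as a hit. Next comes N2-N1 measuring 1.35 Å at the product end of the path.

For the electronic side, one definition to keep straight: by bond order is meant the Wiberg bond order in the IAO basis, by charge the IAO charge, at B3LYP-D3(BJ)/def2-SVP. Taking the two atoms of the new bond in turn, the calculation has N2 with a charge of -0.32 e at the reactant end of the path and N2 with a charge of -0.18 e at the transition state. Its partner shows N1 with a charge of -0.13 e at the reactant end of the path and N1 with a charge of -0.07 e at the transition state.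

The three changing bonds at the saddle point come out as a bond order of 0.45 for N2-N1, a bond order of 1.18 for C3-N4 and a bond order of 2.09 for N6-N1. N2-N1 stands at 37% of its change in bond order. The blind forecast that the transition state would be central does not hold: the transition state is early.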